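`N#CC[N:1]=[N+:8]=[N-:9].CN(C)C(=O)[C:5]#[CH:2]`

Start with the groups: a methylene carrying a cyano group stands on N1 of the azide, a dimethylamide group stands on C5 of the alkyne, and the reaction as drawn is `N#CC[N:1]=[N+:8]=[N-:9].CN(C)C(=O)[C:5]#[CH:2]>>CN(C)C(=O)[c:5]1[n:9][n:8][n:1](CC#N)[cH:2]1`. The step drawn here, read from left to right, is a 1,3-dipolar cycloaddition of an azide to an alkyne. The azide `N#CC[N:1]=[N+:8]=[N-:9]` is a chain of three nitrogens, N1, N8 and N9, with a formal positive charge on N8 and a formal negative charge on N9; N9 is the free end of the chain. The alkyne `CN(C)C(=O)[C:5]#[CH:2]` has C5 and C2 joined by a triple bond; C2 is the terminal carbon and carries one hydrogen, and C5 is bonded to the carbonyl carbon of the amide. The product `CN(C)C(=O)[c:5]1[cH:2][n:1](CC#N)[n:8][n:9]1` is one neutral molecule with a five-membered ring of three nitrogens and two carbons. Two bonds are new on the product side: N1-C2 forms between the substituted end of the azide and the terminal alkyne carbon, and N9-C5 forms between the free end of the azide and the carbon bearing the amide. No bond is gone between any pair of atoms. C2-C5, a triple bond in the alkyne, and N1-N8 and N8-N9, double bonds in the azide, stand as ring bonds in the product. The formal charges on N8 and N9 are gone from the drawing of the product. Only the level of the energy changes: the geometries are those of B3LYP-D3(BJ)/def2-SVP; the energies are electronic, in the gas phase; each reaction energy is taken between the separate, relaxed molecules of the two sides. The reaction energy of this step is -71.9 kcal/mol at B3LYP/def2-SVP, -77.3 kcal/mol at B3LYP-D3(BJ)/def2-SVP: a shift of -5.4 kcal/mol. For this class (427 counted steps), the shift has a median of -6.7 kcal/mol, eight of ten from -8.2 kcal/mol to -5.3 kcal/mol; this step, one of those counted, lies inside that span. On a further step of the class, the reaction energy at B3LYP-D3(BJ)/def2-SVP is estimated as the one at B3LYP/def2-SVP less 6.7 kcal/mol, give or take 1.5 kcal/mol, that span's farthest reach from its median; it is the shift's spread that the margin measures: how near either level comes to the true value is another matter. Applied to this step, the rule turns -71.9 kcal/mol into -78.6 kcal/mol (less 6.7 kcal/mol); the calculation at B3LYP-D3(BJ)/def2-SVP has -77.3 kcal/mol, a gap of 1.3 kcal/mol, inside the margin.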